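Two bonds have to be made in `C[C:4](C)=[N+:5]=[N-:3].FC(F)[C:6]#[CH:1]>>C[C:4]1(C)[N:5]=[N:3][C:6](C(F)F)=[CH:1]1`: C4-C1 and N3-C6, and the drawing breaks none.

The step drawn here, read from left to right, is a 1,3-dipolar cycloaddition of a diazo compound to an alkyne.

On the left stands the diazo compound, a chain of three atoms: C4, N5 and N3. C4 carries two methyl groups and is double-bonded to N5. N5 holds a formal plus charge, and N3, at the end of the chain, holds a formal minus charge. Its partner is a terminal alkyne with a triple bond between C1 and C6. C1 is the end carbon and carries one hydrogen, and C6 carries a difluoromethyl group.

On the right stands one neutral molecule with a five-membered ring, made up of C4, N5, N3, C6 and C1. The new C4-C1 bond ties the carbon with the two methyl groups to the end carbon of the alkyne. The new N3-C6 bond ties the end nitrogen to the carbon with the difluoromethyl group. C4-N5 drops to a single bond, and C4 now has four single bonds. C1-C6 drops to a double bond, the one carbon-carbon double bond of the ring. A double bond joins N5 and N3 in the ring, and neither atom has a formal charge.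

By reaction energy is meant the difference between the separate, relaxed molecules of the two sides; all energies are electronic energies in the gas phase; both levels are run on one set of geometries, from B3LYP-D3(BJ)/def2-SVP. At B3LYP-D3(BJ)/def2-SVP this step's reaction energy is -60.0 kcal/mol; at ωB97M-V/def2-TZVP it is -63.8 kcal/mol; the shift is -3.8 kcal/mol. Within the class, over 479 counted steps, the median shift is -2.4 kcal/mol, with eight of ten between -4.2 kcal/mol and -0.6 kcal/mol; this step is among those counted and lies inside that span. With a further step of this class in hand, the estimate of the reaction energy at ωB97M-V/def2-TZVP is the value at B3LYP-D3(BJ)/def2-SVP less 2.4 kcal/mol; 1.8 kcal/mol is the margin (how far that span reaches from its median); the margin is on the shift between the two levels alone, not on how accurate either level is. For this step the rule yields -60.0 kcal/mol less 2.4 kcal/mol, that is -62.4 kcal/mol; the calculation at ωB97M-V/def2-TZVP has -63.8 kcal/mol; the two values lie 1.4 kcal/mol apart, inside the margin.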